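Which groups sit at the reacting atoms of `C=C/C=C/[c:5]1o[cH:6][cH:1][cH:2]1.C=C[CH:7]=[O:4]>>C=C/C=C/[C@:5]12O[C@H:6]([CH:1]=[CH:2]1)[O:4][C@H:7]2C=C`? The step drawn here, read from left to right, is a hetero-Diels-Alder reaction of a diene with a heterodienophile.

The first molecule is a furan, with its ring oxygen between C5 and C6 and with C2 and C1 as the remaining ring carbons. C5 carries a butadienyl chain, and C6 carries a hydrogen. The second molecule is acrolein: C7 is its aldehyde carbon, double-bonded to O4, and it bears one hydrogen and a vinyl group.

What is the molecule on the product side? It is a bicyclic adduct of the two, built on a six-membered ring of C5, C2, C1, C6, O4 and C7, and the furan oxygen bridges C5 and C6.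

Which bonds are new, and which are gone? C5-C7 forms, and C6-O4 forms. C7-O4 drops to a single bond. Inside the furan ring, C5-C2 drops to a single bond, C1-C6 drops to a single bond, and C2-C1 rises to a double bond. No pair of bonded atoms comes apart.

What surrounds the reacting atoms in the product? C5 bears the ring oxygen, C2, C7 and the butadienyl chain. C7 bears O4, C5, the vinyl group and a hydrogen. C6 bears two oxygens, C1 and a hydrogen.

Electronic energies in the gas phase are used throughout; one set of geometries, optimised at B3LYP-D3(BJ)/def2-SVP, serves both levels; reaction energies are differences between the separate, relaxed molecules of the two sides.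

This step's reaction energy reads 15.8 kcal/mol at B3LYP-D3(BJ)/def2-SVP and 19.8 kcal/mol at B3LYP-D3(BJ)/def2-TZVP: the reaction energy shifts by +4.0 kcal/mol.

In this class, with 648 steps counted, the same change of level shifts the reaction energy by +6.6 kcal/mol in the median, by +4.2 kcal/mol to +7.8 kcal/mol in eight of ten; among those counted, this step lies under that span.

As to a further step of the class, the class's rule gives that step's reaction energy at B3LYP-D3(BJ)/def2-TZVP as the one at B3LYP-D3(BJ)/def2-SVP plus 6.6 kcal/mol, usually to within 2.4 kcal/mol, that span's farthest reach from its median; that margin is on the change of level alone.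

This step by the rule: 15.8 kcal/mol plus 6.6 kcal/mol comes to 22.4 kcal/mol, against 19.8 kcal/mol at B3LYP-D3(BJ)/def2-TZVP; the difference, 2.6 kcal/mol, is outside the margin.

How often such an estimate holds was counted on some computed cases of the class; for further cases it may hold less often.

For steps much like this one the more reliable ωB97M-V/def2-TZVP puts the reaction energy about 11 kcal/mol lower than B3LYP-D3(BJ)/def2-TZVP does, which would make it about +9 kcal/mol for this step.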